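The isopropoxy member: `[N-:1]=[N+:6]=[O:2].CC(C)O[CH:7]=[C:5](C)C>>CC(C)O[C@H:7]1[O:2][N:6]=[N:1][C:5]1(C)C`

The methoxymethyl member: `[N-:1]=[N+:6]=[O:2].COC[CH:7]=[C:5](C)C>>COC[C@@H:7]1[O:2][N:6]=[N:1][C:5]1(C)C`

Read from left to right, both reactions drawn here are of one class: each is a 1,3-dipolar cycloaddition of nitrous oxide to an alkene.

The single change between the two members is the group on C7, an atom that gains a bond in the reaction: the isopropoxy member carries an isopropoxy group there, bound to C7 through its oxygen atom, and the methoxymethyl member carries a methoxymethyl group, bound to C7 through its methylene carbon, with the oxygen atom one carbon away from C7. The rest of the drawing is common to both members. Each alkene has its double bond between C7 and C5; C7 also bears one hydrogen, and C5 bears two methyl groups. The partner in both reactions is nitrous oxide, a chain of three atoms: the terminal nitrogen N1, the central nitrogen N6 and the terminal oxygen O2, drawn with a negative charge on N1 and a positive charge on N6. Two bonds form in the same step, O2-C7 and N1-C5. C7-C5 drops to a single bond, and O2-N6 drops to a single bond; as drawn, no bond breaks. Each product is a neutral ring of five atoms, running C7, O2, N6, N1, C5, with a double bond drawn between the two nitrogen atoms and with C7 as a stereocentre.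

At 1.0 kcal/mol or less a gap counts as too close to call; all barriers here are electronic energies from one level, B3LYP-D3(BJ)/def2-SVP; the two barriers have the same kind of zero: the separated molecules; each structure is the one optimised in the gas phase, with the solvent model added by a single-point calculation. For the isopropoxy member the barrier in the gas phase is 19.5 kcal/mol, for the methoxymethyl member it is 23.5 kcal/mol; the isopropoxy member's is the lower by 4.0 kcal/mol. The isopropoxy member's barrier stands at 19.3 kcal/mol and the methoxymethyl member's at 23.8 kcal/mol in a conductor-like polarizable continuum model of toluene: the two lie 4.5 kcal/mol apart, and the isopropoxy member has the lower barrier. The barriers move by -0.2 kcal/mol for the isopropoxy member and by +0.3 kcal/mol for the methoxymethyl member between the gas phase and the conductor-like model of toluene: the gap (the methoxymethyl member's barrier less the isopropoxy member's) goes from +4.0 kcal/mol to +4.5 kcal/mol and so moves by 0.5 kcal/mol. With 214 pairs of 201 reactions of this class counted, the median size of a barrier's move is 0.2 kcal/mol, that of a gap's move 0.2 kcal/mol; 0.5 kcal/mol or less is the move of eight gaps in ten; where the gap is called in the gas phase, in 120 pairs, the order holds in the conductor-like model of toluene in 114, turns in none and is too close to call in 6; this pair is among those counted. Should a further pair of this class come up, the estimate of the gap in the conductor-like model of toluene is the gap in the gas phase, to within 0.5 kcal/mol in eight cases of ten; a barrier's own median move, 0.2 kcal/mol, does not exceed a gap's 0.2 kcal/mol; how true the continuum model is lies outside these numbers. Worked on this pair: a move of 0.5 kcal/mol, within the allowance of 0.5 kcal/mol; and the order stands: the lower barrier is the isopropoxy member's in the gas phase and in the conductor-like model of toluene.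

How often such an estimate holds was counted on some computed cases of the class; for further cases it may hold less often.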